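Which bonds have to be made and which broken in `CC(C)/[N:1]=[C:4](\C)[N:2]=[N+:9]=[N-:8]>>CC(C)[n:1]1[c:4](C)[n:2][n:9][n:8]1`? N1-N8 has to form, and nothing breaks outright as drawn. With the ring read in its Kekulé form, three more bonds stay in place while their order changes: C4-N2, N1-C4 and N2-N9.

What does the drawing itself allow a sceptic to say? On the left stands an open chain: the isopropyl group sits on N1, the methyl group sits on C4, and the azide chain of N2, N9 and N8 is attached to C4 through N2, with a formal plus on N9 and a formal minus on N8. On the right, N1, C4, N2, N9 and N8 make up a five-membered ring of four nitrogens and one carbon, with the isopropyl group still on N1, the methyl group still on C4 and no formal charges left. The step drawn here, read from left to right, is an azide-tetrazole ring closure.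

The drawing gives no energy, so what has to be known next? The saddle point and the minima on both sides were optimised at B3LYP-D3(BJ)/def2-SVP, and every other level here is a single point on those geometries. How high is the barrier? How far does that number differ from level to level? What separates the two ends of the step? A barrier is always a barrier at some level, so the level has to be named. For the energies, what follows is electronic energy at B3LYP-D3(BJ)/def2-SVP in the gas phase wherever nothing else is named, with each barrier counted from the reactant at its lowest located minimum.

The differences between levels come ahead of the values. In the calculation, going from B3LYP-D3(BJ)/def2-SVP to M06-2X/6-311+G(d,p)//B3LYP-D3(BJ)/def2-SVP, in electronic energy in the gas phase, raises the barrier, counted from the reactant at its lowest located minimum, by 2.4 kcal/mol. Turning to the other single-point level, going from B3LYP-D3(BJ)/def2-SVP to ωB97X-D/6-311+G(d,p)//B3LYP-D3(BJ)/def2-SVP, in electronic energy in the gas phase, moves the barrier, counted from the reactant at its lowest located minimum, by 0.9 kcal/mol, which counts as about the same.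

With those differences in hand, what is the barrier itself at each level? On the geometries optimised at B3LYP-D3(BJ)/def2-SVP, the saddle point's and those of the minima on both sides, the barrier in electronic energy above the reactant at its lowest located minimum in the gas phase comes to 13.2 kcal/mol at B3LYP-D3(BJ)/def2-SVP, 15.7 kcal/mol at M06-2X/6-311+G(d,p) and 14.1 kcal/mol at ωB97X-D/6-311+G(d,p).

One question remains open, and it concerns the two ends of the step, the open azide and the closed ring. For the step as drawn, the calculation has a -17.6 kcal/mol reaction energy in electronic energy between the separate, relaxed molecules of the two sides at B3LYP-D3(BJ)/def2-SVP in the gas phase. The next level brings a -21.6 kcal/mol reaction energy in electronic energy between the separate, relaxed molecules of the two sides at M06-2X/6-311+G(d,p)//B3LYP-D3(BJ)/def2-SVP in the gas phase. The third level of the set brings a -22.5 kcal/mol reaction energy in electronic energy between the separate, relaxed molecules of the two sides at ωB97X-D/6-311+G(d,p)//B3LYP-D3(BJ)/def2-SVP in the gas phase.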